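`N#CC[N:5]=[N+:7]=[N-:9].CC/[CH:2]=[CH:8]/C`

Notes to self on what "the barrier" means for this cycloaddition. Two bonds have to be made: N5-C2 forms and N9-C8 forms. Nothing is broken outright as drawn. C2-C8 and N5-N7 each drop to a single bond, and the azide unit N5, N7, N9 gets redrawn so that a neutral ring comes out of a charged chain. The reactants are the azide `N#CC[N:5]=[N+:7]=[N-:9]`, which carries a cyanomethyl group on N5, and the alkene `CC/[CH:2]=[CH:8]/C`, with an ethyl group on C2 and a methyl group on C8. The product is `CC[C@@H:2]1[N:5](CC#N)[N:7]=[N:9][C@H:8]1C`. At the saddle point the reacting atoms form a ring of five atoms.

Questions to keep open. How high is the climb? And how does the answer depend on which kind of energy I quote for one and the same saddle point?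

Convention, stated once: energies are given in electronic energy at ωB97M-V/def2-TZVP//B3LYP-D3(BJ)/def2-SVP in the gas phase, unless something else is named, and a barrier is counted from the separated molecules. For the bare starting value the calculation finds a barrier in electronic energy above the separated molecules at ωB97M-V/def2-TZVP//B3LYP-D3(BJ)/def2-SVP in the gas phase that comes to 18.6 kcal/mol.

Now walk along the kinds of energy. Zero-point energy is the vibrational energy that a molecule keeps even in its lowest vibrational state. As for its effect here, going from electronic energy to electronic energy with zero-point energy at B3LYP-D3(BJ)/def2-SVP in the gas phase raises the barrier, counted from the separated molecules, by 1.2 kcal/mol. The resulting value is a barrier in electronic energy with zero-point energy above the separated molecules at ωB97M-V/def2-TZVP//B3LYP-D3(BJ)/def2-SVP in the gas phase that comes to 19.7 kcal/mol.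

Next the thermal terms. On the enthalpy side, going from electronic energy to enthalpy at B3LYP-D3(BJ)/def2-SVP in the gas phase moves the barrier, counted from the separated molecules, by 0.6 kcal/mol, which counts as about the same. That leaves a barrier in enthalpy above the separated molecules at ωB97M-V/def2-TZVP//B3LYP-D3(BJ)/def2-SVP in the gas phase that comes to 19.2 kcal/mol.

Free energy comes next, and here I need to be careful which one I quote. With every mode treated as harmonic, going from electronic energy to free energy (harmonic, 1 atm) at B3LYP-D3(BJ)/def2-SVP in the gas phase raises the barrier, counted from the separated molecules, by 13.8 kcal/mol. The computed result is a barrier in free energy (harmonic, 1 atm) above the separated molecules at ωB97M-V/def2-TZVP//B3LYP-D3(BJ)/def2-SVP in the gas phase that comes to 32.4 kcal/mol.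

What does changing the standard state do? The same harmonic treatment then yields a barrier in free energy (harmonic, 1 M) above the separated molecules at ωB97M-V/def2-TZVP//B3LYP-D3(BJ)/def2-SVP in the gas phase that comes to 30.5 kcal/mol.

What does the treatment of the low modes do? At the changed standard state I get a barrier in free energy (low modes after Grimme, 1 M) above the separated molecules at ωB97M-V/def2-TZVP//B3LYP-D3(BJ)/def2-SVP in the gas phase that comes to 31.1 kcal/mol. Back at the first standard state, the saddle point has a barrier in free energy (low modes after Grimme, 1 atm) above the separated molecules at ωB97M-V/def2-TZVP//B3LYP-D3(BJ)/def2-SVP in the gas phase that comes to 33.0 kcal/mol.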